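The drawing `CC[N:5]=[N+:8]=[N-:4].C[C:2]#[C:3]c1ccco1>>CC[n:5]1[n:8][n:4][c:3](-c2ccco2)[c:2]1C` puts an ethyl group on N5, a methyl group on C2 and a furan ring, joined through the carbon next to its oxygen, on C3. N4 is the terminal nitrogen and bears no group, while N8 stands between N4 and N5 with the formal positive charge. C2 and C3 are the two carbons of the triple bond.

The step drawn here, read from left to right, is a 1,3-dipolar cycloaddition of an azide to an alkyne.

The bonds drawn as new are N5-C2 and N4-C3, so the three nitrogens and the two alkyne carbons close into a five-membered ring.

From these structures one would expect a single concerted event. The forecaster reasoned that both new bonds had to form together across a linear azide and a linear alkyne. It reasoned that neither partner was strongly polarized. The furan ring on C3 was thought to lower the empty orbital of the alkyne and trim the barrier a little. The alkyl groups would offer scant electronic help. For the overall energy, the forecaster reasoned that two pi bonds would be traded for two new sigma bonds and that losing the azide unit would give a large driving force. Conjugation with the furan should push the energy slightly further.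

What follows is electronic energy at ωB97M-V/def2-TZVP on geometries from B3LYP-D3(BJ)/def2-SVP in the gas phase, with each barrier counted from the separated molecules, wherever nothing else is named.

For the saddle point, the calculation gives a 21.0 kcal/mol barrier above the separated molecules, in electronic energy at ωB97M-V/def2-TZVP//B3LYP-D3(BJ)/def2-SVP in the gas phase. The blind forecast of 25.0 kcal/mol for the barrier in electronic energy above the separated molecules at ωB97M-V/def2-TZVP//B3LYP-D3(BJ)/def2-SVP in the gas phase was 4.0 kcal/mol too high.

The same saddle point carries other numbers once the kind of energy is varied. Zero-point energy comes next, with a 21.7 kcal/mol barrier above the separated molecules, in electronic energy with zero-point energy at ωB97M-V/def2-TZVP//B3LYP-D3(BJ)/def2-SVP in the gas phase. Enthalpy then yields a 21.3 kcal/mol barrier above the separated molecules, in enthalpy at ωB97M-V/def2-TZVP//B3LYP-D3(BJ)/def2-SVP in the gas phase.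

The free energy of activation is the free-energy difference between the saddle point and the separated reactants in a chosen standard state, the quantity that transition state theory ties to a rate constant.

The harmonic treatment arrives at a 34.2 kcal/mol barrier above the separated molecules, in free energy (harmonic, 1 atm) at ωB97M-V/def2-TZVP//B3LYP-D3(BJ)/def2-SVP in the gas phase. The treatment of low modes yields a 35.0 kcal/mol barrier above the separated molecules, in free energy (low modes after Grimme, 1 atm) at ωB97M-V/def2-TZVP//B3LYP-D3(BJ)/def2-SVP in the gas phase. A new standard state brings a 32.4 kcal/mol barrier above the separated molecules, in free energy (harmonic, 1 M) at ωB97M-V/def2-TZVP//B3LYP-D3(BJ)/def2-SVP in the gas phase. With both choices made, the calculation stands at a 33.1 kcal/mol barrier above the separated molecules, in free energy (low modes after Grimme, 1 M) at ωB97M-V/def2-TZVP//B3LYP-D3(BJ)/def2-SVP in the gas phase.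

The kind of energy now stays fixed and the method varies. Level after level on the same structures (the saddle point and the minima on both sides, from B3LYP-D3(BJ)/def2-SVP), the barrier in electronic energy above the separated molecules in the gas phase reads 15.9 kcal/mol at B3LYP-D3(BJ)/def2-SVP, 18.9 kcal/mol at M06-2X/6-31G(d), 19.4 kcal/mol at ωB97X-D/def2-SVP and 21.0 kcal/mol at ωB97M-V/def2-TZVP. Against the geometry's own level, from B3LYP-D3(BJ)/def2-SVP to M06-2X/6-31G(d)//B3LYP-D3(BJ)/def2-SVP the barrier, counted from the separated molecules, rises by 3.0 kcal/mol; both barriers are in electronic energy in the gas phase. Likewise, from B3LYP-D3(BJ)/def2-SVP to ωB97X-D/def2-SVP//B3LYP-D3(BJ)/def2-SVP the barrier, counted from the separated molecules, rises by 3.5 kcal/mol; both barriers are in electronic energy in the gas phase.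

Continuum solvent comes last. The barrier, counted from the separated molecules, moves by 0.7 kcal/mol on the way from the gas phase into a conductor-like polarizable continuum model of acetonitrile, at B3LYP-D3(BJ)/def2-SVP, in electronic energy: the two values count as about the same. Next, the barrier, counted from the separated molecules, moves by 0.2 kcal/mol on the way from the gas phase into the SMD (solvation model based on density) continuum model of acetonitrile, at B3LYP-D3(BJ)/def2-SVP, in electronic energy: the two values count as about the same. For the other solvent, the barrier, counted from the separated molecules, moves by 0.5 kcal/mol on the way from the gas phase into a conductor-like polarizable continuum model of toluene, at B3LYP-D3(BJ)/def2-SVP, in electronic energy: the two values count as about the same. Finally, the barrier, counted from the separated molecules, moves by 0.2 kcal/mol on the way from the gas phase into the SMD (solvation model based on density) continuum model of toluene, at B3LYP-D3(BJ)/def2-SVP, in electronic energy: the two values count as about the same.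

The step leads to the triazole ring. The path ends with a reaction energy of -69.0 kcal/mol between the minima at the two ends of the path, in electronic energy at ωB97M-V/def2-TZVP//B3LYP-D3(BJ)/def2-SVP in the gas phase. The geometry's own level gives a reaction energy of -65.1 kcal/mol between the minima at the two ends of the path, in electronic energy at B3LYP-D3(BJ)/def2-SVP in the gas phase. The relaxed species show a reaction energy of -75.7 kcal/mol between the separate, relaxed molecules of the two sides, in electronic energy at ωB97M-V/def2-TZVP//B3LYP-D3(BJ)/def2-SVP in the gas phase. The blind forecast of -62.0 kcal/mol for the reaction energy in electronic energy between the separate, relaxed molecules of the two sides at ωB97M-V/def2-TZVP//B3LYP-D3(BJ)/def2-SVP in the gas phase was 13.7 kcal/mol too high.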